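How far does a forecast from the structures alone reach for this ring opening, `C[C@:5]1(c2cc(F)cc(F)c2)[CH2:4][C:7](=O)[O:9]1>>C[C:5](c1cc(F)cc(F)c1)=[O:9].O=[C:7]=[CH2:4]`?

The forecaster thought of this step as a cycloaddition of a ketene and a ketone run backwards. Let us read the drawing before following that thought further. The four-membered ring holds C5, C4, C7 and O9. C5 carries a methyl group and a difluorophenyl ring, and C7 carries the carbonyl oxygen. C4-C5 and O9-C7 break, while C4-C7 and C5-O9 each rise to a double bond. The ketone `C[C:5](=[O:9])c1cc(F)cc(F)c1` keeps C5 and O9, and the ketene `[CH2:4]=[C:7]=O` leaves with C4 and C7.

The forecaster reasoned that two sigma bonds would be traded for two pi bonds, one of them in a cumulated ketene. It concluded that the products would lie above the reactant by a wide margin. It expected the transition state to sit late, toward the product side.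

Next the forecaster asked which bond would go further. It reasoned that stretching C4-C5 would build positive character on C5. It argued that O9 and the methyl group would stabilise that charge, and that the difluorophenyl ring would help less than a plain aryl ring. It expected negative character on C4 to spread onto the carbonyl of C7. The forecaster concluded that C4-C5 would be the bond far advanced at the transition state. O9-C7 was expected to have only begun to lengthen, since breaking it early would give an unstabilised acylium fragment.

The barrier came last in that reasoning. The forecaster reasoned that losing two strong sigma bonds would cost dearly, and that the charge stabilisation on C5 would repay only a moderate part of the bill.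

Now turn to the calculation, beginning with the saddle point itself. The path runs in one stage, and the saddle point has a single imaginary frequency of 415i cm-1.

Take the two ring bonds one at a time, starting from the bond between the methylene carbon and the carbon bearing the aryl ring. The computed path has C4-C5 measuring 1.55 Å at the reactant end of the path and C4-C5 measuring 2.41 Å at the transition state. The forecast of 2.15 Å for C4-C5 was 0.26 Å too short.

The bond between the ring oxygen and the carbonyl carbon comes next. The same path has O9-C7 measuring 1.37 Å at the reactant end of the path and O9-C7 measuring 1.63 Å at the transition state. The forecast of 1.75 Å for O9-C7 was 0.12 Å too long, which counts as a hit.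

Lengths give only part of the answer, and bond orders come next: the charges are IAO charges and the bond orders are of Wiberg's kind, in the IAO basis, at B3LYP-D3(BJ)/def2-SVP. The two breaking bonds show C4-C5 with a bond order of 0.29 at the transition state and O9-C7 with a bond order of 0.58. Beside them stand C4-C7 with a bond order of 1.37 and C5-O9 with a bond order of 1.29. Expressed as progress, C4-C5 has made 70% of its change in bond order, and O9-C7 has made 44% of its change in bond order. At the transition state, C4-C5 is further along than O9-C7. The motion across the saddle point tells its own part: C4-C5 makes up 42% of the stretching of the two breaking bonds in the imaginary mode, and O9-C7 makes up 58% of the stretching of the two breaking bonds in the imaginary mode. On average the two breaking bonds stand at 57% of their change in bond order at the transition state, with a synchronicity of 0.77 at the transition state. The blind forecast that the transition state would be late does not hold: the transition state is central.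

Energies remain, and unless something else is named, an energy here is an enthalpy at ωB97M-V/def2-TZVP on geometries from B3LYP-D3(BJ)/def2-SVP in the gas phase, and a barrier is counted from the reactant at its lowest located minimum. The step from the ring to ketone and ketene carries a reaction energy of 23.6 kcal/mol in enthalpy between the separate, relaxed molecules of the two sides at ωB97M-V/def2-TZVP//B3LYP-D3(BJ)/def2-SVP in the gas phase. Now the barrier. Going from the gas phase to the SMD (solvation model based on density) continuum model of acetonitrile at B3LYP-D3(BJ)/def2-SVP, in electronic energy, moves the barrier, counted from the reactant at its lowest located minimum, by 0.5 kcal/mol, which counts as about the same. Going from the gas phase to the SMD (solvation model based on density) continuum model of toluene at B3LYP-D3(BJ)/def2-SVP, in electronic energy, moves the barrier, counted from the reactant at its lowest located minimum, by 0.6 kcal/mol, which counts as about the same. Back in the gas phase, the methods can be set side by side. The barrier in enthalpy above the reactant at its lowest located minimum in the gas phase, always with the saddle point and the minima on both sides as optimised at B3LYP-D3(BJ)/def2-SVP, comes to 45.7 kcal/mol at B3LYP-D3(BJ)/def2-SVP, 46.8 kcal/mol at B3LYP/6-31G(d), 43.2 kcal/mol at B3LYP-D3(BJ)/def2-TZVP, 53.9 kcal/mol at M06-2X/6-31G(d) and 52.5 kcal/mol at ωB97M-V/def2-TZVP. The blind forecast of 43.0 kcal/mol for the barrier in enthalpy above the reactant at its lowest located minimum at ωB97M-V/def2-TZVP//B3LYP-D3(BJ)/def2-SVP in the gas phase was 9.5 kcal/mol too low.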